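In `O=[N+]([O-])c1ccc([C:11]2=[CH:3][C@@:8]3(C(F)(F)F)[C:1](=O)[O:2][C@@H:5]2[CH:6]=[CH:7]3)cc1>>O=[C:1]=[O:2].O=[N+]([O-])c1ccc(-[c:11]2[cH:5][cH:6][cH:7][c:8](C(F)(F)F)[cH:3]2)cc1`, C8 carries a trifluoromethyl group and the carbonyl carbon C1, C5 carries one hydrogen and the ring oxygen O2, and the para-nitrophenyl group stands on C11, the neighbour of C5. The step drawn here, read from left to right, is a retro-Diels-Alder loss of carbon dioxide from the bicyclic adduct of a 2-pyrone and an alkyne. The reactant `O=[C:1]1[O:2][C@@H:5]2[CH:6]=[CH:7][C@@:8]1(C(F)(F)F)[CH:3]=[C:11]2c1ccc([N+](=O)[O-])cc1` is a bicycle with C8 and C5 as its bridgeheads, linked by three bridges of two atoms each: C1 and O2, which make up the lactone; C3 and C11, joined by a double bond; and C7 and C6, joined by a double bond. C3, C6 and C7 each bear one hydrogen. Two bonds break: C8-C1 and C5-O2. Both belong to the lactone bridge, whose atoms leave as `O=[C:1]=[O:2]`: its O2-C1 bond rises to a double bond, and C1 also retains its carbonyl double bond. What stays behind is the six-membered carbocycle of C8, C3, C11, C5, C6 and C7, now the new benzene ring of `O=[N+]([O-])c1ccc(-[c:11]2[cH:5][cH:6][cH:7][c:8](C(F)(F)F)[cH:3]2)cc1`. In this ring C8 bears the trifluoromethyl group, C11 bears the para-nitrophenyl group, C3 stands between them with its hydrogen, and C5 bears a hydrogen as its sole substituent. On geometries from B3LYP-D3(BJ)/def2-SVP throughout: electronic energies in the gas phase, with barriers from the reactant at its lowest located minimum. From B3LYP-D3(BJ)/def2-SVP to B3LYP-D3(BJ)/def2-TZVP this step's barrier goes from 15.6 kcal/mol to 13.9 kcal/mol: by -1.7 kcal/mol. Of its class 357 steps are computed alike: for them that move has a median of -1.6 kcal/mol, and eight of ten lie between -2.0 kcal/mol and -1.3 kcal/mol: this step lies inside that span. The barrier at B3LYP-D3(BJ)/def2-TZVP of a next step computed alike is estimated by its barrier at B3LYP-D3(BJ)/def2-SVP with the class's median added, give or take 0.4 kcal/mol: it held in eight of ten or more of these steps. Left as it stands, this step's 15.6 kcal/mol at B3LYP-D3(BJ)/def2-SVP lies 1.7 kcal/mol from its barrier at B3LYP-D3(BJ)/def2-TZVP; the class's median added gives a sum of 14.0 kcal/mol, 0.1 kcal/mol away: within the allowance. The 357 steps counted include this step.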